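In `c1ccc([C:9]2=[CH:8][CH2:12][CH2:1][CH:13]=[CH:3]2)nc1.[CH:4]#[CH:7]>>c1ccc(-[c:9]2[cH:3][cH:13][cH:1][cH:12][cH:8]2)nc1.[CH2:4]=[CH2:7]`, the bonds to be made are H12-C4 and H1-C7, and the bonds to be broken are H12-C12 and C1-H1. The step drawn here, read from left to right, is a transfer of two hydrogens from a cyclohexadiene to an alkyne, drawn as one step. Partner A is `[CH:13]1=[CH:3][C:9](c2ccccn2)=[CH:8][CH2:12][CH2:1]1`, which bears C1, C3, H12, C8, C9, H1, C12 and C13, and partner B is `[CH:4]#[CH:7]`, which bears C4 and C7.

The drawing settles the bookkeeping. C12 and C1 are the two neighbouring saturated carbons of the six-membered ring of partner A, and each gives up one hydrogen. C4 and C7 are the two ends of the triple bond of partner B, and each takes up one. The ring of partner A carries its two double bonds at C9-C8 and C13-C3. A pyridine ring stands on C9, joined through the carbon next to its nitrogen. C9 is bonded to C8, and C8 to C12; the route from C9 to C1 runs through C3 and C13. In the product, the six-membered ring that bears the pyridine ring is a benzene ring.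

The drawn structures leave several matters open. What shape does the system take at its saddle point? Does one hydrogen travel ahead of the other? Does charge pass between the partners, and in which direction? And what does the step cost?

The optimised saddle point has H12-C4 at 1.50 Å and H1-C7 at 1.53 Å and H12-C12 at 1.26 Å and C1-H1 at 1.24 Å at the transition state. Its vibrational analysis finds a single imaginary frequency of 1262i cm-1. The two bonds to be broken start from an H12-C12 distance of 1.11 Å at the reactant end of the path and a C1-H1 distance of 1.10 Å.

Charges are IAO charges and bond orders are Wiberg bond orders in the IAO basis, at B3LYP-D3(BJ)/def2-SVP. How far has each bond come? For the two bonds being made, the bond order of H12-C4 at the transition state, 0.32, and that of H1-C7, 0.30, are about the same; for the two being broken, the bond order of H12-C12 at the transition state, 0.60, and that of C1-H1, 0.62, are about the same. Measured against the whole change, on average the four forming and breaking bonds stand at 34% of their change in bond order at the transition state, and H12-C4, H1-C7, H12-C12 and C1-H1 are about equally far along at the transition state. The transition state is early. Along the path the bonds change in one stage. Along the path H12-C4 and H1-C7 change together, and along the path H12-C12 and C1-H1 change together.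

The direction of charge flow comes next. Partner A has given up 0.11 e of charge at the transition state, and partner B has taken up 0.11 e of charge at the transition state.

Energy remains. Unless something else is named, barriers are counted from the complex of the two partners and given in electronic energy, in the gas phase, at ωB97X-D/def2-TZVP//B3LYP-D3(BJ)/def2-SVP. The climb comes out as a barrier of 34.1 kcal/mol at ωB97X-D/def2-TZVP//B3LYP-D3(BJ)/def2-SVP in the gas phase, in electronic energy, above the complex of the two partners. What does it cost to bend each partner into its shape at the saddle point? The electronic distortion energy of partner A at B3LYP-D3(BJ)/def2-SVP in the gas phase, 23.0 kcal/mol, is larger than that of partner B, 13.6 kcal/mol. And how does the interaction between the bent partners enter? The 23.0 kcal/mol of electronic energy to distort partner A, the 13.6 kcal/mol of electronic energy to distort partner B and the electronic interaction energy of -14.1 kcal/mol between them add up to the barrier of 22.5 kcal/mol in electronic energy above the separated molecules at B3LYP-D3(BJ)/def2-SVP in the gas phase. Where does the step end? The path closes with a reaction energy of -52.2 kcal/mol at ωB97X-D/def2-TZVP//B3LYP-D3(BJ)/def2-SVP in the gas phase, in electronic energy, between the minima at the two ends of the path.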